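`CO[C:9](C)=[C:8]=O.FC(F)[CH:7]=[O:2]>>CO[C@@:9]1(C)[C:8](=O)[O:2][C@H:7]1C(F)F`

`CC[C:9](C)=[C:8]=O.FC(F)[CH:7]=[O:2]>>CC[C@@:9]1(C)[C:8](=O)[O:2][C@H:7]1C(F)F`

As drawn, from left to right, either reaction is a [2+2] cycloaddition of a ketene with a carbonyl compound to a beta-lactone.

Both the methoxy member and the ethyl member start from the same aldehyde, difluoroacetaldehyde: C7 carries a hydrogen, a difluoromethyl group and a double bond to O2. The other partner is a ketene in both reactions, with the central carbon C8 double-bonded to its own oxygen and to C9, and with a methyl group on C9. Two bonds form in each reaction: C9-C7 and C8-O2. The end carbon of the ketene joins the aldehyde carbon, and the aldehyde oxygen joins the central carbon of the ketene. C9-C8 drops to a single bond, and C7-O2 drops to a single bond. The one change between the reactions is the other group on C9. In the methoxy member it is a methoxy group, attached through its oxygen; in the ethyl member it is an ethyl group, attached through its methylene carbon. Either way, the changed group sits directly on an atom that gains a bond. Each product is a beta-lactone. Its ring has four members, three carbons and one oxygen. The ring runs from C9 through C8 and O2 to C7 and back to C9, with the lactone carbonyl at C8, the difluoromethyl group on C7, and the methyl group and the changed group on C9.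

Gaps of 1.0 kcal/mol or less are left uncalled; both levels use one set of geometries, optimised at B3LYP-D3(BJ)/def2-SVP; every barrier below is an electronic energy in the gas phase; the two barriers have the same kind of zero: the separated molecules.

The methoxy member comes to a barrier of 14.8 kcal/mol at B3LYP-D3(BJ)/def2-SVP, the ethyl member to one of 18.3 kcal/mol; the gap is 3.5 kcal/mol, and the lower barrier is the methoxy member's.

At B3LYP-D3(BJ)/def2-TZVP one finds a barrier of 19.4 kcal/mol for the methoxy member and of 22.0 kcal/mol for the ethyl member, a gap of 2.6 kcal/mol with the methoxy member as the lower.

Between B3LYP-D3(BJ)/def2-SVP and B3LYP-D3(BJ)/def2-TZVP the two barriers move by +4.6 kcal/mol (the methoxy member) and +3.7 kcal/mol (the ethyl member); taken as the ethyl member's barrier less the methoxy member's, the gap is +3.5 kcal/mol at B3LYP-D3(BJ)/def2-SVP and +2.6 kcal/mol at B3LYP-D3(BJ)/def2-TZVP, a move of 0.9 kcal/mol.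

Across 461 counted pairs of 357 reactions in this class, 2.8 kcal/mol is the median size of a barrier's move and 0.4 kcal/mol that of a gap's; eight of ten gaps move by 0.8 kcal/mol or less; of the 338 pairs whose gap is called at B3LYP-D3(BJ)/def2-SVP, the order at B3LYP-D3(BJ)/def2-TZVP is the same in 323, the reverse in none and too close to call in 15; the count takes in this pair too.

Should a further pair of this class come up, the gap at B3LYP-D3(BJ)/def2-TZVP is usually found within 0.8 kcal/mol of the gap at B3LYP-D3(BJ)/def2-SVP; against a gap's 0.4 kcal/mol, a barrier's own median move is 2.8 kcal/mol: twice as much or more; these numbers leave aside how near either level comes to the truth.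

The gap of this pair moves by 0.9 kcal/mol, which lies beyond the 0.8 kcal/mol that covers eight cases of ten; the pair's order holds: the methoxy member has the lower barrier at B3LYP-D3(BJ)/def2-SVP and at B3LYP-D3(BJ)/def2-TZVP.

How often such an estimate holds was counted on some computed cases of the class; for further cases it may hold less often.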